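Which bonds must break, and between which labelled atoms, in the step `C[n:8]1[n:3][n:4][c:5](-c2ccccc2-c2cccc(F)c2)[n:6]1>>C[N-:8][N+:6]#[C:5]c1ccccc1-c1cccc(F)c1.[N:3]#[N:4]`?

The step drawn here, read from left to right, is a loss of dinitrogen from a 2-substituted tetrazole to a nitrile imine.

C5-N4 and N8-N3 are the two bonds that break, and no bond forms between atoms that are apart on the left of the arrow. The reactant is a neutral five-membered ring of four nitrogens and one carbon. From N8 the ring runs through N3 and N4 to C5, then through N6 back to N8. N8 carries a methyl group, while N3, N4 and N6 carry no substituent. C5 carries a phenyl ring, and the ortho carbon of that ring carries another phenyl ring with a fluorine meta to the link between the two rings.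

The product side holds two molecules. One is dinitrogen, `[N:3]#[N:4]`, built from N3 and N4 alone and drawn with a triple bond between them. The other is the nitrile imine `C[N-:8][N+:6]#[C:5]c1ccccc1-c1cccc(F)c1`, an open chain with no five-membered ring left. In it, N8 bears the methyl group and a formal negative charge, and N6 bears a formal positive charge. C5-N6 is drawn as a triple bond. N8 has two neighbours, the methyl carbon and N6, and C5 has two as well, N6 and the aryl carbon.

Both levels are run on one set of geometries, from B3LYP-D3(BJ)/def2-SVP; each reaction energy is taken between the separate, relaxed molecules of the two sides; the energies are electronic, in the gas phase. From B3LYP/def2-SVP to B3LYP-D3(BJ)/def2-SVP this step's reaction energy goes from 21.3 kcal/mol to 23.7 kcal/mol; the shift is +2.4 kcal/mol. In this class, with 274 steps counted, the median shift is +3.6 kcal/mol, with eight of ten between +2.9 kcal/mol and +4.3 kcal/mol; among those counted, this step lies under that span. On a further step of the class, the class's rule gives that step's reaction energy at B3LYP-D3(BJ)/def2-SVP as the one at B3LYP/def2-SVP plus 3.6 kcal/mol, give or take 0.7 kcal/mol, that span's farthest reach from its median; the margin is on the shift between the two levels alone, not on how accurate either level is. Applied to this step, the rule turns 21.3 kcal/mol into 24.9 kcal/mol (plus 3.6 kcal/mol), against 23.7 kcal/mol at B3LYP-D3(BJ)/def2-SVP, a gap of 1.2 kcal/mol, outside the margin.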